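The triene `c1cc([C:11](=[CH2:7])/[CH:4]=[CH:8]\[CH:1]=[CH:6]/[CH3:9])co1` has a furan ring on C11, and C11 also holds the terminal methylene carbon C7 and the chain carbon C4. C4 is doubly bonded to C8, C8 is joined to C1, and C1 is doubly bonded to C6. At the other end of the chain, C6 carries the methyl carbon C9, which bears H9.

Two hydrogen shifts start from this structure, and in both H9-C9 breaks. The one-seven hydrogen shift to EZ-alkenes is drawn as `c1cc([C:11](=[CH2:7])/[CH:4]=[CH:8]\[CH:1]=[CH:6]/[CH3:9])co1>>c1cc(/[C:11]([CH3:7])=[CH:4]/[CH:8]=[CH:1]\[CH:6]=[CH2:9])co1`. Here H9-C7 forms. C11-C7, C8-C4 and C6-C1 each drop to a single bond, while C4-C11, C1-C8 and C9-C6 each rise to a double bond. In the product `[CH2:9]=[CH:6]/[CH:1]=[CH:8]\[CH:4]=[C:11](/[CH3:7])c1ccoc1`, C7 has become a methyl carbon on C11, and C9 has become a terminal methylene carbon on C6. The one-five hydrogen shift to Z-alkene is drawn as `C=C(c1ccoc1)/[CH:4]=[CH:8]\[CH:1]=[CH:6]/[CH3:9]>>C=C(c1ccoc1)[CH2:4]/[CH:8]=[CH:1]\[CH:6]=[CH2:9]`. Here H9-C4 forms. C8-C4 and C6-C1 drop to a single bond, while C1-C8 and C9-C6 rise to a double bond. In the product `[CH2:9]=[CH:6]/[CH:1]=[CH:8]\[CH2:4]C(=C)c1ccoc1`, C4 is a saturated carbon between C11 and C8, and C11 keeps its methylene group. Both shifts thus take the same hydrogen from the same carbon, and they part only at the atom that receives it.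

From the structures alone, one would ask how each chain could reach its transfer geometry. The forecaster reasoned that the shift to C4 would demand considerable bending of the chain. It reasoned that the coiled reactant would bring C9 and C7 close with much less distortion. Pyramidalizing C4 should also break the conjugation between the furan ring, the methylene group and the rest of the chain. The shift to C7 should keep the furan ring conjugated along the chain, both in the transition state and in the product. The forecaster expected that the one-seven hydrogen shift would have the lower barrier. It also guessed a figure for the gap between the two barriers.

The level is ωB97M-V/def2-TZVP//B3LYP-D3(BJ)/def2-SVP in the gas phase, the energies are given in electronic energy and a barrier is counted from the reactant at its lowest located minimum, unless something else is named. The blind forecast that the one-seven hydrogen shift to EZ-alkenes path would have the lower barrier holds: the barrier in electronic energy above the reactant at its lowest located minimum at ωB97M-V/def2-TZVP//B3LYP-D3(BJ)/def2-SVP in the gas phase on the one-five hydrogen shift to Z-alkene path, 40.7 kcal/mol, is higher than that on the one-seven hydrogen shift to EZ-alkenes path, 26.0 kcal/mol. On the size of the separation, the blind forecast of 10.0 kcal/mol for the gap by which the one-seven hydrogen shift to EZ-alkenes path would lie below the other, both barriers taken in electronic energy above the reactant at its lowest located minimum at ωB97M-V/def2-TZVP//B3LYP-D3(BJ)/def2-SVP in the gas phase, came out 4.7 kcal/mol too small.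

The next question concerns the bonds and atoms at each transition state. Bond orders are Wiberg bond orders in the IAO basis and charges are IAO charges, at B3LYP-D3(BJ)/def2-SVP. For the shift onto the methylene carbon, H9-C7 has covered 48% of the way to its product bond order at the transition state of the one-seven hydrogen shift to EZ-alkenes path, and at the transition state of the one-seven hydrogen shift to EZ-alkenes path, H9-C9 and H9-C7 are about equally far along. The two atoms of the new bond carry 0.16 e on H9 at the transition state of the one-seven hydrogen shift to EZ-alkenes path and -0.33 e on C7. For the shift onto the chain carbon, H9-C4 has covered 47% of the way to its product bond order at the transition state of the one-five hydrogen shift to Z-alkene path, and at the transition state of the one-five hydrogen shift to Z-alkene path, H9-C9 and H9-C4 are about equally far along. The two atoms of that new bond carry 0.13 e on H9 at the transition state of the one-five hydrogen shift to Z-alkene path and -0.21 e on C4. As for the place of the saddle point on each route, the transition state is central in both paths.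

The one-seven hydrogen shift to EZ-alkenes path is favoured over the one-five hydrogen shift to Z-alkene path, of the paths computed, and the barrier in electronic energy above the reactant at its lowest located minimum at ωB97M-V/def2-TZVP//B3LYP-D3(BJ)/def2-SVP in the gas phase of the one-five hydrogen shift to Z-alkene path lies 14.7 kcal/mol above that of the one-seven hydrogen shift to EZ-alkenes path. What do the two transition states share? The two paths are about the same in the share of its change in bond order that H9-C9 has made and the charge on C9, all at the transition state. The migrating hydrogen differs between them: the charge on H9 at the transition state of the one-five hydrogen shift to Z-alkene path, 0.13 e, is more negative than that at the transition state of the one-seven hydrogen shift to EZ-alkenes path, 0.16 e. Turning to the products, the reaction energy in electronic energy between the reactant and the product, each at its lowest located minimum at ωB97M-V/def2-TZVP//B3LYP-D3(BJ)/def2-SVP in the gas phase on the one-seven hydrogen shift to EZ-alkenes path, -3.1 kcal/mol, is lower than that on the one-five hydrogen shift to Z-alkene path, 1.8 kcal/mol. The geometries come with barriers of their own: the barrier in electronic energy above the reactant at its lowest located minimum at B3LYP-D3(BJ)/def2-SVP in the gas phase on the one-seven hydrogen shift to EZ-alkenes path, 18.6 kcal/mol, is lower than that on the one-five hydrogen shift to Z-alkene path, 38.2 kcal/mol.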